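The question: which bonds change in this step, between which atoms, and what stands at each reacting atom? The reactant `C[C:2](=O)[N:8](C)/[C:1](C)=[N:4]/C1CC1` has three groups on N8: an acetyl group, joined through its carbonyl carbon C2, a methyl group, and C1. C1 carries a methyl group of its own and a double bond to N4, and N4 carries a cyclopropyl group, a three-membered ring attached through one ring carbon. The product is `C[C:2](=O)[N:4](C1CC1)/[C:1](C)=[N:8]/C`. As drawn, from left to right, this step is a 1,3-shift of an acyl group between the two nitrogens of an amidine. C2 passes from N8 to N4: C2-N8 breaks and C2-N4 forms, each a bond between a carbonyl carbon and a nitrogen. N8-C1 rises to a double bond and C1-N4 drops to a single bond. In the product, the acetyl group and the cyclopropyl group share N4, and a methyl group is the one substituent on N8 beyond C1. Reactant and product are isomers. One level serves throughout, B3LYP-D3(BJ)/def2-SVP, and the energies are electronic; barriers are heights above the reactant at its lowest located minimum; nothing was optimised in a solvent model: the gas-phase geometries are kept, and the energy in such a model is computed on them as they are. For this step a barrier of 31.0 kcal/mol in the gas phase stands beside one of 28.3 kcal/mol in a conductor-like polarizable continuum model of acetonitrile, a shift of -2.7 kcal/mol with the change of medium. With 86 steps of this class counted, a median shift of -2.1 kcal/mol is found, and a span of -3.8 kcal/mol to -0.8 kcal/mol for eight of ten; this step, itself counted, lies within that span. With a further step of the class in view, the estimate of the barrier in the conductor-like model of acetonitrile is the value in the gas phase less 2.1 kcal/mol; the margin on that is 1.7 kcal/mol, the farthest that the span runs from its median; the margin takes up the spread of the shift: how near a continuum model comes to a real solvent is another matter; with 1.7 kcal/mol of margin on 2.1 kcal/mol, eight cases of ten share the sign of the shift, while its size runs from -3.8 kcal/mol to -0.8 kcal/mol. With this step's own numbers the rule reads 31.0 kcal/mol less 2.1 kcal/mol, or 28.9 kcal/mol; the barrier computed in the conductor-like model of acetonitrile is 28.3 kcal/mol, and that leaves 0.6 kcal/mol, inside the margin; without the 2.1 kcal/mol of the rule the gap is 2.7 kcal/mol.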